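Let us start with what is drawn on the board. The first partner, `CC(C)(C)[N+:4](=[CH2:9])[O-:3]`, has a tert-butyl group on N4, a bare methylene at C9 and the negatively charged oxygen O3 on the positively charged nitrogen. The second partner, `OC[C:2]#[CH:7]`, is a terminal alkyne. C2 carries the hydroxymethyl group and C7 carries only a hydrogen. The product `CC(C)(C)[N:4]1[CH2:9][C:2](CO)=[CH:7][O:3]1` is a ring of five atoms. C9-C2 forms and O3-C7 forms, and the reacting atoms make a ring of five atoms at the transition state.

What would one say about the energies with the structures alone? The forecaster reasoned that the hydroxymethyl group would perturb the frontier orbitals of the alkyne only weakly. It reasoned that the tert-butyl group would add little to the climb. The forecaster thought that an alkyne of this plain kind should react more slowly than one with a strongly pulling substituent, so it expected a barrier of middling height. For the reaction energy, the forecaster argued that two pi bonds would be traded for two sigma bonds while a carbon-carbon double bond would remain in the ring, so it expected a strongly downhill step.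

Now we need an energy, and we fix our convention: the level is ωB97M-V/def2-TZVP//B3LYP-D3(BJ)/def2-SVP in the gas phase and the energies are given in electronic energy, unless something else is named; a barrier is counted from the separated molecules. For the saddle point the calculation gives a barrier in electronic energy above the separated molecules at ωB97M-V/def2-TZVP//B3LYP-D3(BJ)/def2-SVP in the gas phase that comes to 12.6 kcal/mol. The blind forecast of 14.0 kcal/mol for the barrier in electronic energy above the separated molecules at ωB97M-V/def2-TZVP//B3LYP-D3(BJ)/def2-SVP in the gas phase came out 1.4 kcal/mol too high, which counts as a hit. Across the whole step we have a reaction energy of -51.2 kcal/mol in electronic energy between the separate, relaxed molecules of the two sides at ωB97M-V/def2-TZVP//B3LYP-D3(BJ)/def2-SVP in the gas phase. On that energy change, the blind forecast of -46.0 kcal/mol for the reaction energy in electronic energy between the separate, relaxed molecules of the two sides at ωB97M-V/def2-TZVP//B3LYP-D3(BJ)/def2-SVP in the gas phase came out 5.2 kcal/mol too high.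

From where else can we count? The two partners form a complex on the way to the saddle point, and from that starting point we find a barrier in electronic energy above the complex of the two partners at ωB97M-V/def2-TZVP//B3LYP-D3(BJ)/def2-SVP in the gas phase that comes to 18.6 kcal/mol.

We keep the geometries and change the level next. Side by side, the barrier in electronic energy above the separated molecules in the gas phase, always with the saddle point and the minima on both sides as optimised at B3LYP-D3(BJ)/def2-SVP, comes to 7.7 kcal/mol at B3LYP-D3(BJ)/def2-SVP, 12.0 kcal/mol at M06-2X/6-311+G(d,p), 6.1 kcal/mol at PBE0-D3(BJ)/def2-SVP, 12.8 kcal/mol at ωB97X-D/6-311+G(d,p) and 12.6 kcal/mol at ωB97M-V/def2-TZVP. Set against the level of the geometry, going from B3LYP-D3(BJ)/def2-SVP to M06-2X/6-311+G(d,p)//B3LYP-D3(BJ)/def2-SVP, in electronic energy in the gas phase, raises the barrier, counted from the separated molecules, by 4.4 kcal/mol. Likewise, going from B3LYP-D3(BJ)/def2-SVP to ωB97X-D/6-311+G(d,p)//B3LYP-D3(BJ)/def2-SVP, in electronic energy in the gas phase, raises the barrier, counted from the separated molecules, by 5.1 kcal/mol. For the remaining functional, going from B3LYP-D3(BJ)/def2-SVP to PBE0-D3(BJ)/def2-SVP//B3LYP-D3(BJ)/def2-SVP, in electronic energy in the gas phase, lowers the barrier, counted from the separated molecules, by 1.5 kcal/mol.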